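In `CO[Si:3]C.CC(C)C[SiH3:1]>>CO[Si@H:3](C)[SiH2:1]CC(C)C` I have two bonds to make, Si3-Si1 and Si3-H1, and one to break, Si1-H1. As drawn, from left to right, this step is an insertion of a silylene into the Si-H bond of a hydrosilane. Partner A is `CO[Si:3]C`, which bears Si3, and partner B is `CC(C)C[SiH3:1]`, which bears Si1 and H1.

Reading the drawing as a synthetic chemist, Si3 carries a methoxy group and a methyl group and has no hydrogen on it. Si1 carries an isobutyl group and three hydrogens, of which H1 is the one that moves while the other two stay put. In the product Si3 holds four groups: methoxy, methyl, the former H1 and the silicon Si1.

The drawing leaves plenty open. How stretched is Si1-H1 by the time the silicon-silicon bond is taking shape? Does H1 sit nearer one silicon or the other at the saddle point? Which partner hands over electrons, what does it cost to bend each partner into shape, how high is the climb, and where does the step end?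

The optimised transition state has Si3-Si1 at 2.41 Å and Si3-H1 at 1.74 Å and Si1-H1 at 1.72 Å at the transition state. For scale, the ends of the path have Si1-H1 at 1.50 Å at the reactant end of the path, Si3-H1 at 1.50 Å at the product end of the path and Si3-Si1 at 2.35 Å.

To say how far each bond has come, note that by bond order is meant the Wiberg bond order in the IAO basis, by charge the IAO charge, at B3LYP-D3(BJ)/def2-SVP. Si3-Si1 has covered 66% of the way to its product bond order at the transition state, Si3-H1 has covered 56% of the way to its product bond order, and Si1-H1 has covered 56% of the way to its product bond order. At the transition state, Si3-H1 and Si1-H1 are about equally far along. On average the three forming and breaking bonds stand at 59% of their change in bond order at the transition state, and the transition state is central. Along the path the bonds change in one stage.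

On the electrons, partner B has given up 0.05 e of charge at the transition state, and partner A has taken up 0.05 e of charge at the transition state. Looking at the frontier orbitals, the gap from the HOMO of partner B to the LUMO of partner A at B3LYP-D3(BJ)/def2-SVP, 6.5 eV, is smaller than the gap from the HOMO of partner A to the LUMO of partner B at B3LYP-D3(BJ)/def2-SVP, 6.9 eV.

Now the height of the step. Energies are given in electronic energy at ωB97M-V/def2-TZVP//B3LYP-D3(BJ)/def2-SVP in the gas phase and a barrier is counted from the complex of the two partners, unless something else is named. Out of the calculation comes a barrier that comes to 10.1 kcal/mol above the complex of the two partners, in electronic energy at ωB97M-V/def2-TZVP//B3LYP-D3(BJ)/def2-SVP in the gas phase.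

As for the price of bending each partner into shape, the electronic distortion energy of partner A at B3LYP-D3(BJ)/def2-SVP in the gas phase, 5.8 kcal/mol, is smaller than that of partner B, 22.7 kcal/mol. The two bent partners then meet with an electronic interaction energy of -22.3 kcal/mol between the two distorted partners at the transition state at B3LYP-D3(BJ)/def2-SVP in the gas phase.

The step ends with a reaction energy that comes to -35.7 kcal/mol between the minima at the two ends of the path, in electronic energy at ωB97M-V/def2-TZVP//B3LYP-D3(BJ)/def2-SVP in the gas phase.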